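`C[Si](C)(C)C[C:4](/[CH:5]=[CH:7]\[O:9][C:8](C)=O)=[O:1]`

The carbonyl carbon C4 carries a trimethylsilylmethyl group, the oxygen O1 and the alkene carbon C5; the other end of that carbon-carbon double bond, C7, carries one hydrogen and the ester oxygen O9, which bears the acetyl group through C8: `C[Si](C)(C)C[C:4](/[CH:5]=[CH:7]\[O:9][C:8](C)=O)=[O:1]>>C[Si](C)(C)C/[C:4](=[CH:5]/[CH:7]=[O:9])[O:1][C:8](C)=O`. The step drawn here, read from left to right, is a 1,5-shift of an acyl group between the two oxygens of an enol ester of a 1,3-dicarbonyl compound. In the reactant `C[C:8](=O)[O:9]/[CH:7]=[CH:5]\[C:4](=[O:1])C[Si](C)(C)C`, O1 is the doubly bonded oxygen of a ketone, and O9 is the singly bonded oxygen between the alkene carbon C7 and the acyl carbon C8. C8 also bears a methyl group and a doubly bonded oxygen of its own, and neither of these bonds is among those that change. C5 and C7 each bear one hydrogen, and C4 and O9 stand cis across the C5-C7 double bond as drawn. The silicon atom sits on the methylene carbon attached to C4, and it keeps its three methyl groups. No atom of the reactant carries a formal charge. The chain O1, C4, C5, C7, O9 links the two oxygens, and C8 is the atom that changes partner between them. The O9-C8 bond breaks and the O1-C8 bond forms in the same step. C4-C5 rises to a double bond, C5-C7 drops to a single bond, C7-O9 rises to a double bond, and O1-C4 drops to a single bond. The product `C[C:8](=O)[O:1]/[C:4](=[CH:5]\[CH:7]=[O:9])C[Si](C)(C)C` is new in two places: C4 now bears the acetoxy group through O1, beside the trimethylsilylmethyl group, and C7 is an aldehyde carbon with O9 as its carbonyl oxygen. B3LYP-D3(BJ)/def2-SVP, gas phase, for energies, geometries and harmonic frequencies alike; in this class one molecule passes through the saddle point, and both barriers count from the reactant at its lowest located minimum. Zero-point energy is what a molecule's vibrations keep at absolute zero; a barrier takes in its change from starting point to saddle point. The barrier goes from 12.6 kcal/mol in electronic energy to 12.0 kcal/mol with zero-point energy: by -0.6 kcal/mol. In the 213 reactions counted for this class the median correction is -0.5 kcal/mol, four in five from -0.9 kcal/mol to -0.3 kcal/mol. Among these reactions a correction of -0.5 kcal/mol brought the electronic barrier to the one with zero-point energy, within a margin of 0.4 kcal/mol, in at least four cases in five. 12.6 kcal/mol less 0.5 kcal/mol leaves 12.1 kcal/mol; computed: 12.0 kcal/mol; the gap, 0.1 kcal/mol, lies inside the margin.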